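Which bonds change in the step `O=[CH:4][NH:5]C[C:3](=O)[OH:1]>>O=[C:3]1C[NH:5]1.O=[CH:4][OH:1]`, and how high is its barrier? The bonds change in a ring of four atoms at the saddle point: N5, C3, O1 and C4. The bonds that change in this step: a carbon-nitrogen bond forms, a carbon-oxygen bond forms, a carbon-nitrogen bond breaks and a carbon-oxygen bond breaks; the members of its class, steps that start from one molecule, drawn from two public data sets and recomputed here, share this pattern. Of a structure only the changing bonds, and which of them have an atom in common, decide on membership; 9 non-hydrogen atoms is the largest member's size. The reactant is one molecule with a formamide end and a carboxylic acid end, linked through a single methylene carbon. Its backbone runs from C4 through N5 and the methylene carbon to C3, and on to O1. C4 is the formyl carbon: it bears a doubly bonded oxygen, a hydrogen and N5. N5 is the amide nitrogen: it bears C4, the methylene carbon and a hydrogen. C3 is the acid carbon: it bears the methylene carbon, a doubly bonded oxygen and the hydroxyl oxygen O1, which carries a hydrogen. No atom has a formal charge in any of the three species. At C3, C3-O1 breaks and N5-C3 forms. At C4, N5-C4 breaks and C4-O1 forms. New in the products are a three-membered lactam ring of N5, C3 and the methylene carbon, and formic acid, whose hydroxyl group is O1 on C4. Measured from the minimum at the reactant end of the path, the two barriers share one level, B3LYP-D3(BJ)/def2-SVP in the gas phase, which also gave geometries and harmonic frequencies; in this class one molecule passes through the saddle point. The energy that vibrations keep at absolute zero, the zero-point energy, differs between starting point and saddle point: that difference is added to the electronic barrier. This step's barrier goes from 93.3 kcal/mol in electronic energy to 90.5 kcal/mol with zero-point energy: by -2.8 kcal/mol. Among 104 steps of this class the correction runs from -4.6 kcal/mol to -2.8 kcal/mol in four cases of five, with -4.0 kcal/mol as its median; the step told here lies at the upper end of that range. On a further step of the class take 4.0 kcal/mol off the electronic barrier and keep a margin of 1.2 kcal/mol: that held in at least four of five counted steps. 93.3 kcal/mol less 4.0 kcal/mol leaves 89.3 kcal/mol; computed: 90.5 kcal/mol; the gap, 1.2 kcal/mol, lies inside the margin.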